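The bonds to be made in `C/[N+:5]([CH2-:7])=[CH:1]\C#N.C/[CH:3]=[CH:9]/C=O>>C[N:5]1[CH2:7][C@@H:3](C)[C@H:9](C=O)[C@@H:1]1C#N` are C1-C9 and C7-C3, and the double bond C9-C3 drops to a single bond. The step drawn here, read from left to right, is a 1,3-dipolar cycloaddition of an azomethine ylide to an alkene. The ylide `C/[N+:5]([CH2-:7])=[CH:1]\C#N` is a chain of three heavy atoms, C7, N5 and C1, with N5 at its centre. C7 is a methylene end with two hydrogens and a formal negative charge. N5 carries the formal positive charge, a methyl group and a double bond to C1. C1 bears one hydrogen and a cyano group, and as drawn that cyano group stands on the same side of the double bond as the methyl group on N5. The alkene `C/[CH:3]=[CH:9]/C=O` has no formal charges. Its double bond joins C3 and C9. C3 bears a methyl group and one hydrogen; C9 bears a formyl group and one hydrogen, and as drawn the methyl and formyl groups stand on opposite sides of that double bond. C7 bonds to C3, the carbon with the methyl group, and C1 bonds to C9, the carbon with the formyl group. The transition state of this step is endo, and in it the formyl group is s-cis to the reacting double bond C9-C3. The product `C[N:5]1[CH2:7][C@@H:3](C)[C@H:9](C=O)[C@@H:1]1C#N` is a neutral five-membered ring of N5, C7, C3, C9 and C1, with C1-C9 and C7-C3 as its new bonds; N5 has single bonds alone, and the cyano, formyl and methyl groups stand on C1, C9 and C3, three stereocentres as drawn. The geometries come from B3LYP-D3(BJ)/def2-SVP; the barriers, electronic energies in the gas phase, count from the complex of the two partners. The two molecules first bind to a complex that lies 1.8 kcal/mol below them at B3LYP/def2-SVP; from the separated molecules the saddle point stands at 2.7 kcal/mol: the barriers here count from the complex, where the climb starts. Keep basis-set superposition in mind: with a double-zeta basis, partners that sit close use each other's basis functions, so the complex and the saddle point both come out a few kcal/mol too low relative to the separated molecules. At B3LYP/def2-SVP this step's barrier is 4.5 kcal/mol, at B3LYP-D3(BJ)/def2-SVP 2.7 kcal/mol: a move by -1.8 kcal/mol. Its class, 308 steps computed alike, has a median of -2.1 kcal/mol for that change, with eight of ten from -3.2 kcal/mol to -1.3 kcal/mol: this step lies inside that span. A next step of this class computed alike: its barrier at B3LYP/def2-SVP plus the class's median, give or take 1.1 kcal/mol, is what to expect at B3LYP-D3(BJ)/def2-SVP: it held in eight of ten or more of these steps. For this step too the sum came within the allowance: 2.4 kcal/mol, 0.3 kcal/mol from its barrier at B3LYP-D3(BJ)/def2-SVP; without the median added the miss is 1.8 kcal/mol; this step is one of the 308 steps counted.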